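Notes to self on the valence isomerisation of pyridine, `[n:7]1[cH:6][cH:2][cH:3][cH:4][cH:5]1`, to the bicycle `[N:7]1=[CH:5][C@H:4]2[C@@H:6]1[CH:2]=[CH:3]2`.

What the drawings show. The reactant is a single six-membered ring: N7 flanked by C6 and C5, then C2 next to C6, C4 next to C5, and C3 closing the ring between C2 and C4. Every carbon carries one hydrogen and nothing else. There are no substituents on or next to the reacting atoms. In the product C6 and C4 are joined across the ring, so two four-membered rings share that bond. One ring holds N7, C5, C4 and C6, the other holds C6, C2, C3 and C4. C6-C4 forms. In the product drawing N7-C5 and C3-C2 are the two double bonds, while C3-C4, C5-C4, C2-C6 and C6-N7 are drawn single. Nothing is added and nothing leaves.

What one would expect from that alone. The forecaster reasoned that the ring would give up all the stabilisation of its cyclic pi system, and that two fused four-membered rings should be costly to build. It thought the closure across the ring would lack a smooth orbital route, so the barrier should be very high. The forecaster expected the nitrogen to ease the cost only marginally. The forecaster judged that the product should lie high above the reactant, so the transition state should look like the product. It expected a single saddle between the two minima, with no intermediate on the way.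

Conventions before any numbers: energies are given in electronic energy at B3LYP-D3(BJ)/def2-SVP in the gas phase, unless something else is named, and a barrier is counted from the minimum at the reactant end of the path. Also, charges are IAO charges and bond orders are Wiberg bond orders in the IAO basis.

Now along the path, watching the distance between C6 and C4. On the reactant side of the stretch the calculation finds that at 24% of the stretch of the path in which the bonds change the electronic energy at B3LYP-D3(BJ)/def2-SVP in the gas phase is 97.4 kcal/mol above the minimum at the reactant end of the path, with C6-C4 at 2.18 Å (bond order 0.27).

Next thing to look at is the top of the profile and how much bond C6 and C4 share there. The calculation finds that at 54% of that stretch the energy is 101.9 kcal/mol, with C6-C4 at 1.97 Å (bond order 0.54).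

Where does the saddle sit? In the calculation, the transition state comes at 54% of the stretch of the path in which the bonds change. On that placement: the blind forecast that the transition state would be late does not hold: judged by how far the bond changes have come, the transition state is central.

Do the bond changes come in separate bursts or in a single sweep? On the shape of the path: the forecast that the path would run in one stage holds: along the path the bonds change in one stage.

How high is the climb? The calculation gives a 101.9 kcal/mol barrier in electronic energy above the minimum at the reactant end of the path at B3LYP-D3(BJ)/def2-SVP in the gas phase. Single points on the same geometries give a 95.7 kcal/mol barrier in electronic energy above the minimum at the reactant end of the path at ωB97M-V/def2-TZVP//B3LYP-D3(BJ)/def2-SVP in the gas phase. On the height: the blind forecast of 84.0 kcal/mol for the barrier in electronic energy above the minimum at the reactant end of the path at B3LYP-D3(BJ)/def2-SVP in the gas phase came out 17.9 kcal/mol too low.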